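`C[C:6](=[O:4])[C:2](c1ccccn1)=[C:3]=[O:9].[CH2:7]=[O:10]>>C[C:6]1=[C:2](c2ccccn2)[C:3](=[O:9])[O:10][CH2:7][O:4]1`

`C[C:6](=[O:4])[C:2](c1ccccn1)=[C:3]=[O:9].C[CH:7]=[O:10]>>C[C:6]1=[C:2](c2ccccn2)[C:3](=[O:9])[O:10][C@H:7](C)[O:4]1`

The pair shown is made of two reactions of a single class: from left to right as drawn, a [4+2] cycloaddition of an alpha-oxoketene with a carbonyl compound to a 1,3-dioxin-4-one each time.

The hydrogen member and the methyl member share one left-hand molecule, the alpha-oxoketene `C[C:6](=[O:4])[C:2](=[C:3]=[O:9])c1ccccn1`. In it, C2 bears a pyridine ring, bonded through the ring carbon next to the ring nitrogen, and an acetyl group, whose carbon C6 is double-bonded to O4; C2 is also double-bonded to the ketene carbon C3, which carries O9. The second left-hand molecule has the double bond C7-O10: it is formaldehyde, `[CH2:7]=[O:10]`, in the hydrogen member and acetaldehyde, `C[CH:7]=[O:10]`, in the methyl member. The right-hand side of each reaction is a single molecule, `C[C:6]1=[C:2](c2ccccn2)[C:3](=[O:9])[O:10][CH2:7][O:4]1` in the hydrogen member and `C[C:6]1=[C:2](c2ccccn2)[C:3](=[O:9])[O:10][C@H:7](C)[O:4]1` in the methyl member, with a six-membered ring of C6, C2, C3, O10, C7 and O4. Two bonds form, O4-C7 and C3-O10. No bond between labelled atoms is gone from the right-hand side, but three double bonds are: O4-C6, C2-C3 and C7-O10 each drop to a single bond. C6-C2 rises to a double bond. The group that changes stands on C7: a hydrogen in the hydrogen member, a methyl group in the methyl member, beside a second hydrogen present in both. On the left-hand side C7 is the carbonyl carbon of the partner; on the right-hand side it is the ring carbon between O4 and O10. On both sides the group sits on an atom whose bonds change.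

Right-hand side less left-hand side, taken between the separate, relaxed molecules of the two sides: that is either member's reaction energy; the four numbers rest on the structures optimised at B3LYP-D3(BJ)/def2-SVP; the four reaction energies are electronic energies, computed for the gas phase; lower means more negative or less positive, and a lower member is named only where the two differ by more than 1.0 kcal/mol.

The hydrogen member's reaction energy at B3LYP-D3(BJ)/def2-SVP amounts to -35.0 kcal/mol, the methyl member's to -32.7 kcal/mol; the two differ by 2.3 kcal/mol, with the hydrogen member the lower.

At ωB97M-V/def2-TZVP, -33.6 kcal/mol is computed as the reaction energy of the hydrogen member, -31.5 kcal/mol as that of the methyl member; the difference comes to 2.1 kcal/mol, and the lower value belongs to the hydrogen member.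

The difference, the methyl member's reaction energy less the hydrogen member's, is itself a reaction energy: that of a formal exchange, the methyl member's reaction run forwards and the hydrogen member's run backwards.

From B3LYP-D3(BJ)/def2-SVP to ωB97M-V/def2-TZVP, +1.4 kcal/mol is the shift of the hydrogen member's reaction energy and +1.2 kcal/mol that of the methyl member's; with its sign, the difference is +2.3 kcal/mol before and +2.1 kcal/mol after the change, 0.2 kcal/mol apart.

The count for this class covers 824 pairs built from 468 reactions: by size, reaction energies shift by 1.3 kcal/mol in the median and differences change by 0.6 kcal/mol; eight in ten differences change by no more than 1.4 kcal/mol; a lower member is named at B3LYP-D3(BJ)/def2-SVP in 551 pairs; at ωB97M-V/def2-TZVP that member stays lower in 472, gives way in 1, and the call is too close in 78; that count includes this pair.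

On a further pair from this class, the difference at B3LYP-D3(BJ)/def2-SVP serves as the estimate at ωB97M-V/def2-TZVP, to within 1.4 kcal/mol eight times out of ten; the lower member stays the lower in 472 of 551 pairs that can be ranked; for a single reaction energy the median shift is 1.3 kcal/mol, two times the difference's 0.6 kcal/mol or more; what is measured is the change of level, not the error of either level.

The rule, applied to this pair, misses by 0.2 kcal/mol, within the 1.4 kcal/mol allowed; the ranking is the same both times: the hydrogen member lies lower at B3LYP-D3(BJ)/def2-SVP and at ωB97M-V/def2-TZVP.

How often such an estimate holds was counted on some computed cases of the class; for further cases it may hold less often.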